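The bonds to settle are labelled in the reaction as drawn: `N#C[C:9]1=[C:4](C#N)[C@H:3]2[CH2:7][CH2:5][C@@H:2]1[CH:8]=[C:11]2c1cc(F)cc(F)c1>>N#C[c:9]1[c:4](C#N)[cH:3][c:11](-c2cc(F)cc(F)c2)[cH:8][cH:2]1.[CH2:7]=[CH2:5]`. Two bonds have to break, C3-C7 and C2-C5, and no bond forms between atoms that were apart. On the left stands one bicyclic carbon frame carrying two cyano groups and one aryl group; on the right stand two molecules, a substituted benzene and ethylene. The step drawn here, read from left to right, is a retro-Diels-Alder loss of an alkene from a bicyclooctadiene to an arene.

Take the reactant bridge by bridge. C3 and C2 are the two ring-junction carbons, and three bridges run between them. One bridge is C4 and C9, joined by a double bond, with a cyano group on each. The second is C11 and C8, also joined by a double bond; C11 carries the difluorophenyl group, a phenyl ring with fluorine at both meta positions, and C8 carries a hydrogen. The third is C7 and C5, two methylene carbons joined by a single bond. C3 is bonded to C4, C11 and C7; C2 is bonded to C9, C8 and C5. Each junction carbon has one hydrogen.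

Now walk through the change. The third bridge comes out whole: with C3-C7 and C2-C5 gone, C7 and C5 are a free two-carbon unit, and C5-C7 rises to a double bond. That unit is the ethylene, with nothing on it but hydrogen. What stays behind is the ring C9, C4, C3, C11, C8, C2, and it becomes the benzene ring of the product. C3-C4, C3-C11, C9-C2 and C2-C8, single bonds in the reactant, gain double-bond character. C4-C9 and C8-C11, double bonds in the reactant, become ring bonds of the benzene.

None of the groups moves. The two cyano groups end up on neighbouring ring carbons, C4 and C9, and the difluorophenyl group stays on C11. C3 with its hydrogen lies between C4 and C11, while C8 and C2 keep their hydrogens and lie between C11 and C9.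

The two breaking bonds have different surroundings as drawn. C3, at one end of C3-C7, has C4 with its cyano group on one side and C11 with its aryl group on the other. C2, at one end of C2-C5, has C9 with its cyano group on one side and C8 with its hydrogen on the other. How much of the change in C3-C7 and C2-C5 has happened at the saddle point?

At B3LYP-D3(BJ)/def2-SVP in the gas phase: electronic energies, counted from the minimum at the reactant end of the path; a bond's progress is the share made of its change in Wiberg bond order between the path's two ends. The barrier comes to 31.0 kcal/mol, the reaction energy to +0.4 kcal/mol. The saddle point in numbers: C3-C7 2.10 Å (bond order 0.47) and C2-C5 2.13 Å (bond order 0.45). The 43 steps of its class, computed alike, have a median of 50% for how far the two breaking bonds have come at the saddle point, and eight of ten lie between 49% and 50%; here it is 52% on the mean: this step lies over the upper end of that span. Halved at the median of their reaction energies, -10.3 kcal/mol, these steps show a median of 49% at the saddle points of the more downhill half and of 50% in the other half: within a point of each other: in this class the two halves do not part; this step is of the less downhill half. Three classes, computed alike and ordered by their median reaction energies, each with that median and, behind it, the median of how far the bonds have come at its saddle points: 273 steps of the kind a 1,3-dipolar cycloaddition of a nitrile imine to an alkene: -56.0 kcal/mol, 23%; this step's own class, 43 steps: -10.3 kcal/mol, 50%; 45 steps of the kind a loss of dihydrogen from a cyclohexa-1,4-diene to an arene: -3.4 kcal/mol, 47%. Within one point of the median of this step's class: there lie eight of ten or more of its steps, and so much a next step of the class has to allow for.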